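Let us start at the reactant end of the path and take the molecule exactly as it is drawn. On the board we have the whole step: `CO[C:4]1=[CH:3][CH:6]=[CH:9][C@H:8]1[SiH3:1]>>CO[C:4]1=[CH:8][C@H:9]([SiH3:1])[CH:6]=[CH:3]1`. The ring has five members, all of them carbon. C4 carries the methoxy group through its oxygen. C8 is the one saturated ring carbon, and it carries the silyl group and one hydrogen. C3, C6 and C9 carry one hydrogen each. The drawn double bonds are C3-C4 and C9-C6, and C6-C3 is the single bond that links them.

Now we read across the arrow, bond by bond. Si1-C9 forms and Si1-C8 breaks, so the silyl group leaves C8 and ends up on its ring neighbour C9. C8-C4 rises to a double bond, and C6-C3 rises to a double bond. C9-C6 drops to a single bond, and C3-C4 drops to a single bond. The methoxy group stays on C4, and C8 and C9 stay bonded to each other. On the right of the arrow C9 is the saturated ring carbon, with the silyl group and one hydrogen, while C8 has one hydrogen only.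

The step drawn here, read from left to right, is a [1,5]-sigmatropic shift of a silyl group around a cyclopentadiene ring.

That leaves us with open questions, and we write them up on the board. How high is the barrier? Where on the path does the transition state lie? Do the two bonds to silicon change together, or one after the other? And how do the two ends of the path compare in energy?

Two conventions go up beside them. What follows is electronic energy at B3LYP-D3(BJ)/def2-SVP in the gas phase wherever nothing else is named, with each barrier counted from the minimum at the reactant end of the path. The bond orders are of Wiberg's kind, in the IAO basis.

We now go along the path, and the place to keep our eyes on is the silicon, with its distances and bond orders to C8 and C9. 26% into the stretch of the path in which the bonds change, the electronic energy at B3LYP-D3(BJ)/def2-SVP in the gas phase stands at 10.4 kcal/mol above the minimum at the reactant end of the path; Si1-C9 is 2.35 Å long (bond order 0.15), Si1-C8 is 1.98 Å long (0.72).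

Next comes the place of the transition state. The transition state lies at 50% of the stretch of the path in which the bonds change. With the saddle point located, we look once more at the silicon and its two ring carbons. 50% into the stretch of the path in which the bonds change, the electronic energy at B3LYP-D3(BJ)/def2-SVP in the gas phase stands at 17.0 kcal/mol above the minimum at the reactant end of the path; Si1-C9 is 2.12 Å long (bond order 0.45), Si1-C8 is 2.14 Å long (0.43).

Now for the height of that saddle point. The calculation gives a barrier in electronic energy above the minimum at the reactant end of the path at B3LYP-D3(BJ)/def2-SVP in the gas phase that comes to 17.0 kcal/mol. Beside it stands a barrier in electronic energy above the minimum at the reactant end of the path at ωB97M-V/def2-TZVP//B3LYP-D3(BJ)/def2-SVP in the gas phase that comes to 15.5 kcal/mol.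

What sort of transition state do we have, going by the bonds? Judged by how far the bond changes have come, the transition state is central. And how does the path look as a whole? The path has a single stage.

Now the two bonds to silicon, each taken on its own. Each one has its own midpoint on the path, and we mark both on the board. Si1-C9 reaches half of its change at 48% of the stretch of the path in which the bonds change, and Si1-C8 reaches half of its change at 49% of that stretch.

Beyond the transition state we keep watching the same silicon and the same two carbons. 74% into the stretch of the path in which the bonds change, the electronic energy at B3LYP-D3(BJ)/def2-SVP in the gas phase stands at 10.9 kcal/mol above the minimum at the reactant end of the path; Si1-C9 is 1.96 Å long (bond order 0.73), Si1-C8 is 2.39 Å long (0.14). At 74% of that stretch the path is not yet at its end: the energy there lies 8.0 kcal/mol above the minimum at the product end of the path. The step as drawn comes with a reaction energy of 2.9 kcal/mol in electronic energy between the minima at the two ends of the path at B3LYP-D3(BJ)/def2-SVP in the gas phase.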